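`c1ccc([C:4]#[N+:5][CH2-:3])cc1.COC(=O)OC[C:8]#[CH:9]`

The phenyl ring sits on C4, the carbon of the dipole that is triply bonded to N5. At the far end, C3 carries two hydrogens and the negative charge, and N5 between them holds the positive charge. On the alkyne, C9 keeps its hydrogen, and C8 bears a methylene that leads through oxygen to a methyl carbonate. Drawn out, the reaction is `c1ccc([C:4]#[N+:5][CH2-:3])cc1.COC(=O)OC[C:8]#[CH:9]>>COC(=O)OC[C:8]1=[CH:9][C:4](c2ccccc2)=[N:5][CH2:3]1`. As drawn, from left to right, this step is a 1,3-dipolar cycloaddition of a nitrile ylide to an alkyne. Two bonds form, C4-C9 and C3-C8. The product ring is five-membered.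

From the structures one would expect a reactive dipole and a low barrier. The forecaster reasoned that the phenyl group on C4 would delocalize charge and temper the dipole somewhat. The forecaster judged that a methylene would insulate the carbonate from the triple bond. It argued that pairing C3 with C8 would miss the largest orbital coefficients and would add to the barrier. Trading a weak dipolar pi system and one alkyne pi bond for two strong sigma bonds should make the step strongly exothermic.

Now for numbers. Energies are given in electronic energy at ωB97M-V/def2-TZVP//B3LYP-D3(BJ)/def2-SVP in the gas phase, unless something else is named, and a barrier is counted from the separated molecules. The calculation finds a 6.0 kcal/mol barrier in electronic energy above the separated molecules at ωB97M-V/def2-TZVP//B3LYP-D3(BJ)/def2-SVP in the gas phase. The blind forecast of 10.0 kcal/mol for the barrier in electronic energy above the separated molecules at ωB97M-V/def2-TZVP//B3LYP-D3(BJ)/def2-SVP in the gas phase was 4.0 kcal/mol too high.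

A chemist planning a reaction will want to know which barrier to quote. Zero-point energy is the first correction, and with it the saddle point stands at a 6.6 kcal/mol barrier in electronic energy with zero-point energy above the separated molecules at ωB97M-V/def2-TZVP//B3LYP-D3(BJ)/def2-SVP in the gas phase. Enthalpy comes next, with a 6.5 kcal/mol barrier in enthalpy above the separated molecules at ωB97M-V/def2-TZVP//B3LYP-D3(BJ)/def2-SVP in the gas phase. Free energy in the harmonic treatment brings an 18.3 kcal/mol barrier in free energy (harmonic, 1 atm) above the separated molecules at ωB97M-V/def2-TZVP//B3LYP-D3(BJ)/def2-SVP in the gas phase. The treatment of low modes after Grimme gives each vibration an entropy between that of a harmonic oscillator and that of a free rotor, closer to the rotor the softer the vibration, while zero-point energy and enthalpy stay harmonic. With that treatment the step has a 19.9 kcal/mol barrier in free energy (low modes after Grimme, 1 atm) above the separated molecules at ωB97M-V/def2-TZVP//B3LYP-D3(BJ)/def2-SVP in the gas phase. The standard state is the remaining choice, and the harmonic route then gives a 16.4 kcal/mol barrier in free energy (harmonic, 1 M) above the separated molecules at ωB97M-V/def2-TZVP//B3LYP-D3(BJ)/def2-SVP in the gas phase. The Grimme route on that footing has an 18.0 kcal/mol barrier in free energy (low modes after Grimme, 1 M) above the separated molecules at ωB97M-V/def2-TZVP//B3LYP-D3(BJ)/def2-SVP in the gas phase.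

Next, the same geometries go through other levels. The barrier in electronic energy above the separated molecules in the gas phase, always with the saddle point and the minima on both sides as optimised at B3LYP-D3(BJ)/def2-SVP, comes to 2.9 kcal/mol at B3LYP-D3(BJ)/def2-SVP, 7.0 kcal/mol at B3LYP/6-31G(d), 3.2 kcal/mol at PBE0-D3(BJ)/def2-TZVP, 6.3 kcal/mol at ωB97X-D/6-311+G(d,p) and 6.0 kcal/mol at ωB97M-V/def2-TZVP. Taking them one at a time, set against B3LYP-D3(BJ)/def2-SVP, B3LYP/6-31G(d)//B3LYP-D3(BJ)/def2-SVP raises the barrier, counted from the separated molecules, by 4.1 kcal/mol, both in electronic energy in the gas phase. Next, set against B3LYP-D3(BJ)/def2-SVP, PBE0-D3(BJ)/def2-TZVP//B3LYP-D3(BJ)/def2-SVP moves the barrier, counted from the separated molecules, by 0.3 kcal/mol, which counts as about the same, both in electronic energy in the gas phase. Finally, set against B3LYP-D3(BJ)/def2-SVP, ωB97X-D/6-311+G(d,p)//B3LYP-D3(BJ)/def2-SVP raises the barrier, counted from the separated molecules, by 3.4 kcal/mol, both in electronic energy in the gas phase.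

Solvent is the remaining question. With acetonitrile, going from the gas phase to a conductor-like polarizable continuum model of acetonitrile at B3LYP-D3(BJ)/def2-SVP, in electronic energy, moves the barrier, counted from the separated molecules, by 0.7 kcal/mol, which counts as about the same, and going from the gas phase to the SMD (solvation model based on density) continuum model of acetonitrile at B3LYP-D3(BJ)/def2-SVP, in electronic energy, moves the barrier, counted from the separated molecules, by 0.9 kcal/mol, which counts as about the same. With toluene, going from the gas phase to a conductor-like polarizable continuum model of toluene at B3LYP-D3(BJ)/def2-SVP, in electronic energy, moves the barrier, counted from the separated molecules, by 0.4 kcal/mol, which counts as about the same, and going from the gas phase to the SMD (solvation model based on density) continuum model of toluene at B3LYP-D3(BJ)/def2-SVP, in electronic energy, moves the barrier, counted from the separated molecules, by 0.8 kcal/mol, which counts as about the same.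

That leaves where the step leads. The path closes with a -95.0 kcal/mol reaction energy in electronic energy between the minima at the two ends of the path at ωB97M-V/def2-TZVP//B3LYP-D3(BJ)/def2-SVP in the gas phase. The geometry's level gives a -91.3 kcal/mol reaction energy in electronic energy between the minima at the two ends of the path at B3LYP-D3(BJ)/def2-SVP in the gas phase. The other count is a -99.1 kcal/mol reaction energy in electronic energy between the separate, relaxed molecules of the two sides at ωB97M-V/def2-TZVP//B3LYP-D3(BJ)/def2-SVP in the gas phase. The blind forecast of -62.0 kcal/mol for the reaction energy in electronic energy between the separate, relaxed molecules of the two sides at ωB97M-V/def2-TZVP//B3LYP-D3(BJ)/def2-SVP in the gas phase was 37.1 kcal/mol too high.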